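In `O=[C:1]([CH:4]=[N+:9]=[N-:8])[CH2:3]c1ncco1>>[N:8]#[N:9].O=[C:1]=[CH:4][CH2:3]c1ncco1` the labels name the bonds to be made and broken: C3-C4 forms, while C3-C1 and C4-N9 break. The step drawn here, read from left to right, is a Wolff rearrangement.

The reactant, `O=[C:1]([CH:4]=[N+:9]=[N-:8])[CH2:3]c1ncco1`, is a diazo ketone. Its carbonyl carbon C1 carries the oxygen and two carbon neighbours, C4 and C3. C4 is the diazo carbon: it bears one hydrogen and is joined by a double bond to N9, the central nitrogen with the formal positive charge. N9 is in turn double-bonded to N8, the terminal nitrogen with the formal negative charge. C3 is a methylene carbon, and its remaining carbon neighbour belongs to an oxazole ring. That ring is five-membered, and the carbon bearing the side chain stands between the ring nitrogen and the ring oxygen. None of the ring's bonds is among those that change.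

Two neutral molecules come out of the step. One is `[N:8]#[N:9]`, in which N9-N8 is a triple bond. The other is the ketene `O=[C:1]=[CH:4][CH2:3]c1ncco1`. In it, C1-C4 rises to a double bond, and C1 now bears only the oxygen and C4, each through a double bond. C4 now bears its hydrogen, C1 and the new neighbour C3, which still carries the oxazole ring.

Counted from the reactant at its lowest located minimum: electronic energies, gas phase, geometries from B3LYP-D3(BJ)/def2-SVP throughout. At B3LYP-D3(BJ)/def2-SVP this step's barrier is 45.8 kcal/mol, at B3LYP-D3(BJ)/def2-TZVP 39.7 kcal/mol: a move by -6.1 kcal/mol. For that change the class's median is -5.7 kcal/mol over 97 steps computed alike; eight of ten lie between -6.3 kcal/mol and -4.9 kcal/mol; this step lies inside that span. For a next step of this class computed alike: add the class's median to the barrier at B3LYP-D3(BJ)/def2-SVP and allow for 0.8 kcal/mol: so near the sum came to the barrier at B3LYP-D3(BJ)/def2-TZVP in eight of ten or more of these steps. Held against this step: the sum, 40.1 kcal/mol, lies 0.4 kcal/mol from the barrier at B3LYP-D3(BJ)/def2-TZVP, 39.7 kcal/mol: inside the allowance.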